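`C[Si](C)(C)/[CH:1]=[CH:5]/[CH2:8][B:4](Cl)Cl>>C[Si](C)(C)[C@H:1]([CH:5]=[CH2:8])[B:4](Cl)Cl`

`CCC/[CH:1]=[CH:5]/[CH2:8][B:4](Cl)Cl>>CCC[C@H:1]([CH:5]=[CH2:8])[B:4](Cl)Cl`

As drawn, from left to right, either reaction is a 1,3-borotropic shift of an allylboron compound.

The single change between the two structures is the group on C1: the trimethylsilyl member carries a trimethylsilyl group there, the propyl member a straight propyl chain. The rest of the two reactants is drawn alike. C1 is joined by a double bond to C5, each of these two carbons bears one hydrogen, and C5 is joined to the methylene carbon C8. C8 carries B4, a boron atom with two chlorine atoms. In both reactions B4-C1 forms and B4-C8 breaks; in the same step C5-C1 drops to a single bond and C8-C5 rises to a double bond. The changed group sits directly on C1, the atom that gains the bond to boron, and the atom through which it is attached is silicon in the trimethylsilyl member and a methylene carbon in the propyl member. Each product retains the two chlorine atoms on B4, which is now bonded to C1. In the product C1 is a stereocentre bearing hydrogen, B4, the changed group and a vinyl group, in which C5 and C8 share the double bond and C8 is a terminal methylene.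

All barriers here are electronic energies from one level, B3LYP-D3(BJ)/def2-SVP; both media are asked on one set of geometries, optimised in the gas phase; both members' barriers are counted from the reactant at its lowest located minimum; a gap is called only where it is larger than 1.0 kcal/mol.

For the trimethylsilyl member the barrier in the gas phase is 21.2 kcal/mol, for the propyl member it is 23.0 kcal/mol, a gap of 1.8 kcal/mol with the trimethylsilyl member as the lower.

In a conductor-like polarizable continuum model of acetonitrile, the trimethylsilyl member has a barrier of 18.4 kcal/mol and the propyl member one of 20.0 kcal/mol: the trimethylsilyl member has the lower one, by 1.6 kcal/mol.

Set against the gas phase, the conductor-like model of acetonitrile moves the trimethylsilyl member's barrier by -2.8 kcal/mol and the propyl member's by -3.0 kcal/mol; the gap between the two, counted as the propyl member's barrier less the trimethylsilyl member's, changes from +1.8 kcal/mol to +1.6 kcal/mol, by 0.2 kcal/mol.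

For the 90 pairs counted in this class, which 91 reactions make up, by size, the median move is 0.5 kcal/mol for a barrier and 0.2 kcal/mol for a gap, and eight gaps of ten move by 0.4 kcal/mol or less; the order that is called in the gas phase, in 56 pairs, stands in the conductor-like model of acetonitrile in 54, is turned round in none and is too close to call in 2; this pair is among those counted.

As for a further pair of this class, carry the gap over from the gas phase to the conductor-like model of acetonitrile unchanged and allow 0.4 kcal/mol, which covers eight cases of ten; a single barrier is another matter: its median move, 0.5 kcal/mol, is at least twice the gap's, 0.2 kcal/mol; how true the continuum model is lies outside these numbers.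

With 0.2 kcal/mol, the move of this pair's gap lies within the 0.4 kcal/mol that eight of ten keep; and the order stands: the lower barrier is the trimethylsilyl member's in the gas phase and in the conductor-like model of acetonitrile.

How often such an estimate holds was counted on some computed cases of the class; for further cases it may hold less often.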